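Which bonds have to be made, and which broken, in `c1ccc(-c2cc[n:5][c:4]([N:9]=[N+:2]=[N-:3])c2)cc1>>c1ccc(-c2cc[n:5]3[n:3][n:2][n:9][c:4]3c2)cc1`? Read the left side atom by atom. C4 sits in the pyridine ring next to the ring nitrogen N5, and it carries the azide chain N9, N2, N3, with the formal positive charge on N2 and the formal negative charge on N3. A phenyl group stands on the same ring. On the right, N3 is bonded to N5. So N5-N3 forms, and no drawn bond breaks. The product has a five-membered ring fused to the six-membered one.

The step drawn here, read from left to right, is an azide-tetrazole ring closure.

A sceptic wants the terms fixed before going further. By bond order is meant the Wiberg bond order in the IAO basis, by charge the IAO charge. Two other bonds need a look in the drawing. C4-N9 gains double-bond character. N2-N3 is present on both sides.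

The drawing leaves the rest open. How high is the climb? Where on the path does the transition state lie? Do the bonds change in one stage or in several? None of this can be read off the atoms, and each question needs its own number. Energies need a convention as well: unless something else is named, an energy here is an electronic energy at B3LYP-D3(BJ)/def2-SVP in the gas phase, and a barrier is counted from the minimum at the reactant end of the path.

What has to be known near the start of the stretch in which the bonds change is the distance between N5 and N3, and the energy at that place. At 2% of the stretch of the path in which the bonds change the electronic energy at B3LYP-D3(BJ)/def2-SVP in the gas phase is 14.1 kcal/mol above the minimum at the reactant end of the path, with N5-N3 at 2.45 Å (bond order 0.09).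

The next thing to locate is the saddle point itself. The transition state lies at 48% of the stretch of the path in which the bonds change. How high does it stand? The calculation gives the step a 20.5 kcal/mol barrier in electronic energy above the minimum at the reactant end of the path at B3LYP-D3(BJ)/def2-SVP in the gas phase. A sceptic asks for a second figure, and beside it stands a 20.1 kcal/mol barrier in electronic energy above the minimum at the reactant end of the path at ωB97M-V/def2-TZVP//B3LYP-D3(BJ)/def2-SVP in the gas phase.

A position on the path is one thing, and the state of the bonds at that position is another. Is this saddle point early or late, then? Judged by how far the bond changes have come, the transition state is early.

The new bond can be followed on its own as well. Where along the stretch does it reach its midpoint? N5-N3 is half changed at 60% of the stretch of the path in which the bonds change.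

Does the change come in one go, or does the path break up into parts? Along the path the bonds change in one stage.

What remains is the far side of the transition state. What do N5 and N3 show on the product side of it? At 99% of the stretch of the path in which the bonds change the electronic energy at B3LYP-D3(BJ)/def2-SVP in the gas phase is 5.1 kcal/mol above the minimum at the reactant end of the path, with N5-N3 at 1.42 Å (bond order 1.11).

The point at 99% of that stretch is not the path's end: its energy stands 3.8 kcal/mol above the minimum at the product end of the path. In the calculation the step has a 1.3 kcal/mol reaction energy in electronic energy between the minima at the two ends of the path at B3LYP-D3(BJ)/def2-SVP in the gas phase. On the same geometries the more reliable ωB97M-V/def2-TZVP gives this step a reaction energy of -4.3 kcal/mol. In electronic energy the step is therefore downhill, not uphill.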